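Start with the groups that sit on the reacting atoms in `C[N-:2][N+:5]#[C:7]C(F)(F)F.CC[C:9]#[CH:6]>>CC[c:9]1[n:2](C)[n:5][c:7](C(F)(F)F)[cH:6]1`. What do you see on the left? The molecule `C[N-:2][N+:5]#[C:7]C(F)(F)F` carries a methyl group on N2 and a trifluoromethyl group on C7, and N5 stands between them. The step drawn here, read from left to right, is a 1,3-dipolar cycloaddition of a nitrile imine to an alkyne.

Where are the formal charges? N2 bears the negative one and N5 the positive one, and a triple bond joins N5 to C7. Now look at the partner, `[CH:6]#[C:9]CC`. Its triple bond runs between C9, which bears an ethyl group, and C6, which bears one hydrogen.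

Which bonds have to form? You need two, both between the molecules. The new bond C7-C6 joins the carbon with the trifluoromethyl group to the alkyne carbon with the hydrogen. The new bond N2-C9 joins the nitrogen with the methyl group to the alkyne carbon with the ethyl group. So the two ends of the nitrile imine, N2 and C7, each take one alkyne carbon.

And what becomes of the two triple bonds? C7-N5 drops to a double bond, and C6-C9 drops to a double bond. At the saddle point, the reacting atoms form a ring of five atoms.

What is new in the product, `CC[c:9]1[cH:6][c:7](C(F)(F)F)[n:5][n:2]1C`? It has a five-membered ring, closed by the two new bonds, and the formal charges are gone. On that ring, N2 keeps its methyl group, C9 its ethyl group, C6 its hydrogen and C7 its trifluoromethyl group.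

Gas phase, electronic energies, barriers from the separated molecules; the geometries come from B3LYP-D3(BJ)/def2-SVP. This step's barrier is 9.7 kcal/mol at M06-2X/def2-TZVP and 8.0 kcal/mol at ωB97M-V/def2-TZVP: it moves by -1.7 kcal/mol. In its class, 103 steps computed alike, the same change comes to -1.5 kcal/mol in the median and to between -2.1 kcal/mol and -1.1 kcal/mol in eight of ten: this step lies inside that span. The barrier at M06-2X/def2-TZVP with the class's median added came within 0.6 kcal/mol of the barrier at ωB97M-V/def2-TZVP in eight of ten or more of these steps: allow for as much on a next step of the class. For this step too the sum came within the allowance: 8.2 kcal/mol, 0.2 kcal/mol from its barrier at ωB97M-V/def2-TZVP; with nothing added the two barriers lie 1.7 kcal/mol apart; this step is one of the 103 steps counted.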